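How high is the barrier of the step `C/C([O-])=[CH:4]\[O+:5]=[CH:1]/C.O[CH3:3]>>CC(=O)[CH2:4][O:5][CH:1](C)[CH2:3]O` at each level of theory applied to the same optimised structures?

C4-H3 forms, C1-C3 forms, C3-H3 breaks, and C1-O5 drops to a single bond, as does the double bond between C4 and the carbon joined to it. Read off the structures, H3 leaves C3, the carbon of methanol, and ends on C4. C3 keeps its hydroxyl group and ends on C1, which also carries a methyl group. In the product, O5 links C1 and C4. The reactant on the left has two formal charges, positive on O5 and negative on the oxygen of the carbon joined to C4; the product has neither, and that second oxygen is a carbonyl oxygen there. All these changes belong to the same step, with one saddle point.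

The saddle point and the minima on both sides were optimised at B3LYP-D3(BJ)/def2-SVP, and every other level is a single point on those geometries. What barrier does the geometry's own level give? What do B3LYP/def2-SVP, M06-2X/def2-TZVP and ωB97M-V/def2-TZVP give on the same structures? How far does each stand from the geometry's own level?

For the counting, unless something else is named, an energy here is an electronic energy at B3LYP-D3(BJ)/def2-SVP in the gas phase, and a barrier is counted from the separated molecules. The step has a 25.7 kcal/mol barrier in electronic energy above the separated molecules at B3LYP-D3(BJ)/def2-SVP in the gas phase. Next, on the same basis set, comes a 31.6 kcal/mol barrier in electronic energy above the separated molecules at B3LYP/def2-SVP//B3LYP-D3(BJ)/def2-SVP in the gas phase. Turning to the other basis set, the calculation yields a 28.1 kcal/mol barrier in electronic energy above the separated molecules at M06-2X/def2-TZVP//B3LYP-D3(BJ)/def2-SVP in the gas phase. The remaining single point brings a 25.9 kcal/mol barrier in electronic energy above the separated molecules at ωB97M-V/def2-TZVP//B3LYP-D3(BJ)/def2-SVP in the gas phase.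

Now the differences, in the same order of levels. At B3LYP-D3(BJ)/def2-SVP, in electronic energy, the D3(BJ) dispersion term lowers the barrier, counted from the separated molecules, by 5.9 kcal/mol. Next, going from B3LYP-D3(BJ)/def2-SVP to M06-2X/def2-TZVP//B3LYP-D3(BJ)/def2-SVP, in electronic energy in the gas phase, raises the barrier, counted from the separated molecules, by 2.4 kcal/mol. Finally, going from B3LYP-D3(BJ)/def2-SVP to ωB97M-V/def2-TZVP//B3LYP-D3(BJ)/def2-SVP, in electronic energy in the gas phase, moves the barrier, counted from the separated molecules, by 0.3 kcal/mol, which counts as about the same.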